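`[H]/N=C(/C)[NH:1][O:4][CH:8]=C`

Student: How much does the barrier of this step move when the level of theory is changed?

Tutor: Begin with the ring in which the bonds change. At the saddle point the reacting atoms N1, O4 and C8 form a ring of three atoms. In the reactant `[H]/N=C(/C)[NH:1][O:4][CH:8]=C` the vinyl carbon C8 hangs on O4, and O4 is bonded to N1. In the product `[H]/N=C(/C)[N@@H+:1]([O-:4])[CH:8]=C` the same carbon sits on N1, which now carries a positive formal charge, while O4 carries a negative one and keeps only its bond to N1. So two bonds change: N1-C8 forms, and C8-O4 breaks. The vinyl group moves from the oxygen to the neighbouring nitrogen, and the link between N1 and O4 is drawn single on both sides.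

That is what the drawings tell us. What they leave open is this: how high is the climb to that three-membered arrangement, and what is the energy of the charge-separated product against the reactant? And how do both answers move from one level to another?

One convention comes ahead of any energy: barriers are counted from the minimum at the reactant end of the path; unless something else is named they are given in electronic energy, in the gas phase, at B3LYP-D3(BJ)/def2-SVP. The saddle point and the two minima were optimised there, and every other level is a single point on those geometries.

For the geometry's own level the calculation gives a 58.1 kcal/mol barrier in electronic energy above the minimum at the reactant end of the path at B3LYP-D3(BJ)/def2-SVP in the gas phase. For the product side it gives a reaction energy of 29.5 kcal/mol in electronic energy between the minima at the two ends of the path at B3LYP-D3(BJ)/def2-SVP in the gas phase.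

Now the next level by name. Here the calculation gives a 56.4 kcal/mol barrier in electronic energy above the minimum at the reactant end of the path at M06-2X/def2-TZVP//B3LYP-D3(BJ)/def2-SVP in the gas phase. As for the shift, set against B3LYP-D3(BJ)/def2-SVP, M06-2X/def2-TZVP//B3LYP-D3(BJ)/def2-SVP lowers the barrier, counted from the minimum at the reactant end of the path, by 1.7 kcal/mol, both in electronic energy in the gas phase. The product side comes out as a reaction energy of 25.7 kcal/mol in electronic energy between the minima at the two ends of the path at M06-2X/def2-TZVP//B3LYP-D3(BJ)/def2-SVP in the gas phase.

Then the third level, where the calculation gives a 56.1 kcal/mol barrier in electronic energy above the minimum at the reactant end of the path at ωB97M-V/def2-TZVP//B3LYP-D3(BJ)/def2-SVP in the gas phase. The product side there comes out as a reaction energy of 25.3 kcal/mol in electronic energy between the minima at the two ends of the path at ωB97M-V/def2-TZVP//B3LYP-D3(BJ)/def2-SVP in the gas phase. As for the shift of the barrier, set against B3LYP-D3(BJ)/def2-SVP, ωB97M-V/def2-TZVP//B3LYP-D3(BJ)/def2-SVP lowers the barrier, counted from the minimum at the reactant end of the path, by 2.0 kcal/mol, both in electronic energy in the gas phase.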